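In the four-membered ketone `CC1C[CH:8](C)[C:5]1=O`, the carbonyl carbon C5 bears the ketone oxygen and has a methyl-bearing ring carbon on each side; one of these neighbours is C8, which also carries one hydrogen. A methylene group links C8 to the second methyl-bearing carbon and completes the ring of four carbons. The partner is carbon dioxide, `O=[C:2]=[O:9]`, in which the central carbon C2 is doubly bonded to O9 and to a second oxygen. The product as drawn is `CC1C[CH:8](C)[C:2](=O)[O:9][C:5]1=O`. The steps of one class all share one pattern of changing bonds between the same elements; in this step a carbon-carbon bond forms, a carbon-oxygen bond forms, a carbon-carbon bond breaks and a carbon-oxygen double bond becomes a single bond; the members are steps that start from two molecules, taken from a public data set and computed anew. For the class it counts which bonds change and which of them share an atom, nothing else in the molecules; no member has more than 10 non-hydrogen atoms. The bond that breaks is C8-C5, the ring bond between the carbonyl carbon and its neighbour C8. The carbon of the partner, C2, forms a new bond to C8, and the oxygen of the partner, O9, forms a new bond to the carbonyl carbon C5. In the same step C2-O9 drops to a single bond. At the saddle point the reacting atoms C8, C2, O9 and C5 form a ring of four atoms. New in the product is a six-membered ring, a cyclic anhydride, in which O9 bridges the two carbonyl carbons C2 and C5 and C8 bears the carbonyl carbon C2. On geometries from B3LYP-D3(BJ)/def2-SVP throughout: electronic energies in the gas phase, with barriers from the separated molecules. The barrier of this step: 56.6 kcal/mol at B3LYP-D3(BJ)/def2-SVP; 59.5 kcal/mol at ωB97M-V/def2-TZVP; the move, +2.9 kcal/mol. The class's own record, 73 steps computed alike: a median move of +3.8 kcal/mol, eight of ten from +2.1 kcal/mol to +5.8 kcal/mol: this step lies inside that span. The rule to carry over to a next step of this class computed alike: barrier at B3LYP-D3(BJ)/def2-SVP plus the class's median gives the barrier at ωB97M-V/def2-TZVP, within 2.0 kcal/mol for eight of ten or more of the steps counted. Two distances for this step: 2.9 kcal/mol between its barriers at B3LYP-D3(BJ)/def2-SVP and at ωB97M-V/def2-TZVP as they stand, 0.9 kcal/mol once the median is added (60.4 kcal/mol): the latter is within the allowance. This step belongs to the 73 steps counted.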